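Here is the problem as we set it on the board. Take the step `C[C@@H:6]([O:7]O)/[CH:1]=[CH:8]\O>>C/[CH:6]=[CH:1]\[C@H:8](O)[O:7]O`, in which a hydroperoxy group changes its carbon. On the convention for the answer: unless something else is named, an energy here is an electronic energy at B3LYP-D3/TZVP in the gas phase, and a barrier is counted from the reactant as the data set optimised it on its own. The RGD1 data set reports no path followed from this saddle point at a DFT level; it assigned the saddle point to this reaction with a trained classifier; the energies, at B3LYP-D3/TZVP, are the set's own, and the bond orders and charges are ours, at B3LYP-D3(BJ)/def2-SVP on the set's geometries. The data set lists this step in the opposite direction: the side told here as the reactant is the one that it lists as the product, and the barrier told here is counted from the data set's own energies of the saddle point and of that side. We ask how high the barrier is, and which of the two carbon-oxygen bonds has come further at the transition state.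

We begin with the drawing of the reactant, `C[C@H:6](/[CH:1]=[CH:8]\O)[O:7]O`. C6 carries a methyl group and the hydroperoxy group, attached by O7. C6 is bonded to C1, and C1 is doubly bonded to C8, which carries a hydroxyl group. In the product, `C/[CH:6]=[CH:1]\[C@H:8](O)[O:7]O`, O7 sits on C8, beside the hydroxyl group, and the double bond stands between C6 and C1. The bookkeeping is short. C6-O7 breaks. C8-O7 forms. C1-C6 rises to a double bond. C8-C1 drops to a single bond. No hydrogen changes its place. The reacting atoms C6, C1, C8 and O7 close a ring of four atoms at the saddle point.

What kind of transition state does such a ring give? From the structures alone, one would expect an awkward electronic arrangement. The forecaster reasoned that the transition state should therefore be stretched, with both carbon-oxygen distances long. It pictured an allyl fragment over the three carbons, with the peroxide oxygen expected to hover over both ends. The forecaster thought the breaking bond would be the shorter of the two, because the reactant side should keep more of its bonding. For the barrier, the forecaster argued that the hydroxyl group on C8 could stabilise positive character there. It reasoned that the methyl group on C6 should help the departing end in the same manner. The forecaster concluded that the shift would be made easier by both groups, but that a four-centre arrangement should remain costly.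

Now we put the geometry next to this. For the saddle point the calculation gives 2.24 Å for C6-O7 and 2.26 Å for C8-O7 at the transition state. On the breaking bond: the forecast of 2.05 Å for C6-O7 came out 0.19 Å too short. On the forming bond: the forecast of 2.15 Å for C8-O7 came out 0.11 Å too short, which counts as a hit.

Distances alone do not tell us how much bonding is there, so we turn to bond orders. A word on what these are: the bond orders are of Wiberg's kind, in the IAO basis and the charges are IAO charges, at B3LYP-D3(BJ)/def2-SVP on the data set's geometries. The calculation gives a bond order of 0.33 for C6-O7 at the transition state and a bond order of 0.31 for C8-O7. On how far each has come: C6-O7 has made 65% of its change in bond order, and C8-O7 has made 33% of its change in bond order. That answers our second question: at the transition state, C8-O7 is less advanced than C6-O7. On the average of the two, the two forming and breaking bonds have made 49% of their change in bond order on average at the transition state, and the transition state is central.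

What about the carbon skeleton and the allyl idea? In the three-carbon unit we find a bond order of 1.47 for C1-C6 at the transition state and a bond order of 1.39 for C8-C1. For the charges the calculation gives O7 with a charge of -0.40 e, with C6 with a charge of 0.01 e and C8 with a charge of 0.17 e.

That leaves the height. For this four-membered arrangement the calculation gives a 46.7 kcal/mol barrier in electronic energy at B3LYP-D3/TZVP in the gas phase (above the reactant as the data set optimised it on its own). On the barrier: the blind forecast of 33.0 kcal/mol for the barrier in electronic energy at B3LYP-D3/TZVP in the gas phase (above the reactant as the data set optimised it on its own) came out 13.7 kcal/mol too low. Between the two sides the calculation finds a reaction energy of -2.6 kcal/mol in electronic energy at B3LYP-D3/TZVP in the gas phase (between the molecules of the two sides, each as the data set optimised it on its own). For the way back there is a reverse barrier in electronic energy at B3LYP-D3/TZVP in the gas phase (above the product as the data set optimised it on its own) that comes to 49.4 kcal/mol.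

In short: a barrier of 46.7 kcal/mol in electronic energy at B3LYP-D3/TZVP in the gas phase (above the reactant as the data set optimised it on its own); C6-O7 further along than C8-O7 at the transition state.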